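`CCC[C:5](=[CH2:3])[CH2:9][B-:7](F)(F)[N+:4](C)=[CH2:1]>>CCC[C:5]([CH2:3][CH2:1][N:4](C)[B:7](F)F)=[CH2:9]` is the propyl member and `C[N+:4]([B-:7](F)(F)[CH2:9][C:5](c1cccc(C#N)c1)=[CH2:3])=[CH2:1]>>C[N:4]([B:7](F)F)[CH2:1][CH2:3][C:5](c1cccc(C#N)c1)=[CH2:9]` is the 3-cyanophenyl member. Each of the two reactions drawn here, read from left to right, is a transfer of the allyl group from boron to the imine carbon within the adduct of an allylborane with an imine, over a ring of six, giving an aminoborane.

The single change between the two structures is the group on C5: a propyl chain in the propyl member, a 3-cyanophenyl group in the 3-cyanophenyl member. The rest of the two reactants is drawn alike. Each reactant is one overall neutral molecule with two formal charges, a positive one on N4 and a negative one on B7, and these two atoms are bonded to each other. N4 also carries a methyl group and is double-bonded to the methylene carbon C1. B7 also carries two fluorines and the methylene carbon C9. C9 is joined to C5, and C5 is double-bonded to the terminal methylene carbon C3. The reacting atoms C1, N4, B7, C9, C5 and C3 form the ring of six.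

In both reactions the new bond C3-C1 forms and C9-B7 breaks. N4-C1 drops to a single bond, C3-C5 drops to a single bond, and C5-C9 rises to a double bond. C5 is an end of neither C3-C1 nor C9-B7. It stands between C3 and C9, and the varied group sits on it, next to both of those atoms. The propyl chain is joined to C5 through its end carbon. The phenyl ring is joined to C5 through one ring carbon, and the cyano group stands meta to that carbon. Each product is an aminoborane: N4 carries the methyl group, B7 with its two fluorines, and C1; C1 is joined to C3, C3 to C5, and C5 bears the varied group and a terminal methylene carbon, C9.

Two barriers that lie 1.0 kcal/mol or less apart count as too close to call; one set of geometries, from B3LYP-D3(BJ)/def2-SVP, serves both kinds of energy, and the harmonic frequencies come from there too; the level B3LYP-D3(BJ)/def2-SVP and the gas phase apply to every barrier here; both members' barriers are counted from the reactant at its lowest located minimum; the free energies are for 298.15 K, each molecule taken as an ideal gas at 1 atm. The members are compared by their boat transition states, and the chair ones are left out. In electronic energy the calculation gives 11.8 kcal/mol for the propyl member and 13.6 kcal/mol for the 3-cyanophenyl member; between the two lies a gap of 1.8 kcal/mol, the propyl member being the lower. The barriers in free energy are 13.0 kcal/mol for the propyl member and 14.8 kcal/mol for the 3-cyanophenyl member: the propyl member has the lower barrier, by 1.8 kcal/mol. Going from electronic energy to free energy, the barrier of the propyl member moves by +1.2 kcal/mol, that of the 3-cyanophenyl member by +1.2 kcal/mol: taken as the 3-cyanophenyl member's barrier less the propyl member's, the gap is +1.8 kcal/mol before the change and after, the same to the tenth. Taking the counted pairs of the class together, 101 pairs of 97 reactions, by size, the median move is 1.6 kcal/mol for a barrier and 0.3 kcal/mol for a gap, and eight gaps of ten move by 0.7 kcal/mol or less; the order that is called in electronic energy, in 71 pairs, stands in free energy in 64, is turned round in none and is too close to call in 7; this pair is one of those counted. Where a further pair of the class comes in, the gap in electronic energy carries over to free energy as it is, within 0.7 kcal/mol in eight cases of ten; the barriers themselves move at least twice as far: 1.6 kcal/mol in the median against 0.3 kcal/mol; the 0.7 kcal/mol comes from the spread of the gaps' moves and says nothing of the error of the harmonic treatment. The gap of this pair moves by 0.0 kcal/mol, which lies within the 0.7 kcal/mol that covers eight cases of ten; the propyl member has the lower barrier in electronic energy and in free energy alike: the order holds.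

How often such an estimate holds was counted on some computed cases of the class; for further cases it may hold less often.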